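A: Read the drawing, `C=C(O)[N+:1](C)([O-:4])[CH3:7]`. N1 carries a formal positive charge and four substituents: the oxide oxygen O4 with its formal negative charge, the methyl carbon C7, a second methyl group, and the carbon of a vinyl unit that also bears a hydroxyl group.

B: And the product?

A: `C=C(O)[N:1](C)[O:4][CH3:7]`. The methyl carbon C7 sits on O4, and both formal charges are gone. Two bonds change: C7-O4 forms and C7-N1 breaks. N1 and O4 are bonded on both sides, so the three reacting atoms make a ring of three at the saddle point.

B: What would one anticipate for such a ring, judging from the structures alone?

A: A forecaster who saw only the structures pictured C7 bridging N1 and O4. It reasoned that the methyl orbital would be split between two partners that are themselves close neighbours, so both partial bonds should be long and weak. The forecaster expected the two distances to the methyl carbon to be alike.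

B: And which bond did it put further along?

A: The forecaster argued that the bond to nitrogen is drawn out from a greater length than the bond to oxygen will finally have. It concluded that the breaking bond would have given up a greater share than the forming bond had won.

B: Now the geometry.

A: The calculation gives lengths of 1.92 Å for C7-O4 and 1.83 Å for C7-N1 at the transition state. For the forming bond, the forecast of 1.95 Å for C7-O4 came out 0.03 Å too long, which counts as a hit. For the breaking bond, the forecast of 2.00 Å for C7-N1 came out 0.17 Å too long.

B: Distances are one thing. How far has each bond changed?

A: A word on the measure: bond orders are Wiberg bond orders in the IAO basis and charges are IAO charges, at B3LYP-D3(BJ)/def2-SVP on the data set's geometries. The calculation finds C7-O4 with a bond order of 0.40 at the transition state and C7-N1 with a bond order of 0.49. On each bond's share: C7-O4 has made 36% of its change in bond order, and C7-N1 has made 48% of its change in bond order.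

B: Does that decide between them?

A: On that comparison, the blind forecast that C7-N1 would be further along than C7-O4 at the transition state has the numbers leaning its way: the shares of change in bond order put C7-N1 ahead, though it does not lead by enough on every measure for a firm call. As for where the saddle point stands between the two sides, on average the two forming and breaking bonds stand at 42% of their change in bond order at the transition state, and the saddle point is central.

B: Where does the charge sit in the ring of three?

A: The calculation places O4 with a charge of -0.56 e at the transition state, N1 with a charge of 0.05 e and C7 with a charge of -0.16 e.

B: Then the height. What did the forecaster think?

A: The forecaster reasoned that the vinyl and hydroxyl groups should help the nitrogen to let the methyl go. It held that the bridged arrangement would still overlap poorly, and that the barrier should therefore be high.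

B: Conventions before any energy, please.

A: Here, barriers are counted from the reactant as the data set optimised it on its own; unless something else is named they are given in electronic energy, in the gas phase, at B3LYP-D3/TZVP. The energies are the RGD1 data set's own, at B3LYP-D3/TZVP; the set assigned the saddle point to this reaction with a trained classifier and reports no path followed from it at a DFT level; bond orders and charges are ours, at B3LYP-D3(BJ)/def2-SVP on the data set's geometries. The calculation gives a barrier of 56.0 kcal/mol in electronic energy at B3LYP-D3/TZVP in the gas phase (above the reactant as the data set optimised it on its own). Against that value, the blind forecast of 42.0 kcal/mol for the barrier in electronic energy at B3LYP-D3/TZVP in the gas phase (above the reactant as the data set optimised it on its own) came out 14.0 kcal/mol too low.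

B: How do the two sides compare?

A: The calculation gives a reaction energy of -16.7 kcal/mol in electronic energy at B3LYP-D3/TZVP in the gas phase (between the molecules of the two sides, each as the data set optimised it on its own).

B: And the way back?

A: For the back reaction the calculation gives a 72.7 kcal/mol reverse barrier in electronic energy at B3LYP-D3/TZVP in the gas phase (above the product as the data set optimised it on its own).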